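The reactant `N[C@H:2]1[CH2:6][C@@H:1](N)[CH2:8]1` is a ring of four carbon atoms. C1 and C2 each carry an amino group and one hydrogen. C6 and C8 are methylene groups, and each of them is bonded to both C1 and C2, so the two amino-bearing carbons lie across the ring and share no bond.

What has to happen to reach the products? Each product, `C=CN`, holds one amino-bearing carbon and one methylene carbon. C2 keeps C8 and C1 keeps C6. C2-C6 breaks and C1-C8 breaks. C2-C8 rises to a double bond, and C1-C6 rises to a double bond. Every carbon that changes a bond to an amino-bearing neighbour is a ring carbon, and the nitrogen atoms keep their bonds throughout.

What does the saddle point look like? In the calculation the reacting atoms C1, C6, C2 and C8 form a ring of four atoms at the transition state. This structure and the minima on both sides of it were optimised at B3LYP-D3(BJ)/def2-SVP in the gas phase; each further level named below is a single point on those same structures.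

How high is the barrier, and how does the number depend on the level that is asked? A convention comes before any energy: unless something else is named, an energy here is an electronic energy at B3LYP-D3(BJ)/def2-SVP in the gas phase, and a barrier is counted from the minimum at the reactant end of the path.

For the cleavage of the ring the computed result is that with the saddle point and the minima on both sides kept as optimised at B3LYP-D3(BJ)/def2-SVP, the barrier in electronic energy above the minimum at the reactant end of the path in the gas phase comes to 70.7 kcal/mol at B3LYP-D3(BJ)/def2-SVP, 71.9 kcal/mol at B3LYP/def2-SVP and 78.8 kcal/mol at ωB97M-V/def2-TZVP.

Where do the two enamine molecules lie relative to the ring? The geometry's own level has a reaction energy in electronic energy between the minima at the two ends of the path at B3LYP-D3(BJ)/def2-SVP in the gas phase that comes to 6.9 kcal/mol. The same level stripped of its added term yields a reaction energy in electronic energy between the minima at the two ends of the path at B3LYP/def2-SVP//B3LYP-D3(BJ)/def2-SVP in the gas phase that comes to 5.9 kcal/mol. The third level arrives at a reaction energy in electronic energy between the minima at the two ends of the path at ωB97M-V/def2-TZVP//B3LYP-D3(BJ)/def2-SVP in the gas phase that comes to 11.4 kcal/mol.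

How do the barriers stand against the geometry's own level? For the first of the single points, going from B3LYP-D3(BJ)/def2-SVP to B3LYP/def2-SVP//B3LYP-D3(BJ)/def2-SVP, in electronic energy in the gas phase, raises the barrier, counted from the minimum at the reactant end of the path, by 1.2 kcal/mol. For the second, going from B3LYP-D3(BJ)/def2-SVP to ωB97M-V/def2-TZVP//B3LYP-D3(BJ)/def2-SVP, in electronic energy in the gas phase, raises the barrier, counted from the minimum at the reactant end of the path, by 8.2 kcal/mol.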